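`C/[N:6]=[C:8](\C)[O:3][C:2](=O)c1c(F)c(F)c(F)c(F)c1F`

Start with what sits on the reacting atoms. N6 carries a methyl group and is double-bonded to C8. C8 carries a second methyl group and is singly bonded to O3. O3 links C8 to C2, a carbonyl carbon, so this end of the molecule is an ester-type linkage. C2 is also bonded to a six-membered aromatic ring with five fluorine atoms, one on each ring carbon apart from the carbon attached to C2. The reaction as drawn: `C/[N:6]=[C:8](\C)[O:3][C:2](=O)c1c(F)c(F)c(F)c(F)c1F>>C[N:6]([C:8](C)=[O:3])[C:2](=O)c1c(F)c(F)c(F)c(F)c1F`.

The step drawn here, read from left to right, is a Mumm rearrangement.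

The unit that changes its partner is the acyl group made of C2, its carbonyl oxygen and the fluorinated ring. It is attached to O3 on the left and to N6 on the right. N6 and O3 are both bonded to C8, so this group passes between two atoms that share a neighbour. N6-C2 forms as a new bond, and O3-C2 breaks. Between those two atoms, C8-O3 rises to a double bond and C8-N6 drops to a single bond. Both sides of the reaction are neutral, with no formal charges drawn, and they contain the same atoms.

New in the product is a nitrogen carrying two carbonyl groups: N6 now has three single bonds, to its methyl group, to C8 and to C2. C8 is now the carbonyl carbon of an acetyl group, and O3 is its carbonyl oxygen, bonded to C8 alone.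

Geometries from B3LYP-D3(BJ)/def2-SVP; on them electronic energies in the gas phase, barriers from the reactant at its lowest located minimum.

0.0 kcal/mol: by so much this step's barrier moves from B3LYP-D3(BJ)/def2-SVP, 18.3 kcal/mol, to B3LYP-D3(BJ)/def2-TZVP, 18.3 kcal/mol.

In its class, 39 steps computed alike, the same change comes to 0.0 kcal/mol in the median and to between -0.5 kcal/mol and +0.5 kcal/mol in eight of ten: this step lies inside that span.

Between B3LYP-D3(BJ)/def2-SVP and B3LYP-D3(BJ)/def2-TZVP the class's median move is small, 0.0 kcal/mol: on a next step of this class computed alike it is the allowance that counts: 0.5 kcal/mol around the barrier at B3LYP-D3(BJ)/def2-SVP with the median added, as in eight of ten or more of these steps.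

For this step the sum is 18.3 kcal/mol and the barrier at B3LYP-D3(BJ)/def2-TZVP 18.3 kcal/mol: 0.0 kcal/mol apart, within the allowance.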